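Two structures, and nothing else to go on: `C/[N:3]=[C:2](\C(F)F)[O:8][C:7](C)=O>>C[N:3]([C:2](C(F)F)=[O:8])[C:7](C)=O`. The forecaster pictured an acetyl group walking from oxygen to nitrogen across the short bridge through C2. The step drawn here, read from left to right, is a Mumm rearrangement.

What can be read off the drawing with certainty? On the left, C2 carries the difluoromethyl group, stands double-bonded to N3 and is single-bonded to O8. O8 bears the acetyl group, whose carbonyl carbon is C7, and N3 bears a methyl group. On the right, N3 carries that methyl group, C2 and C7, while C2 is double-bonded to O8. So N3-C7 forms and O8-C7 breaks. C2-N3 drops to a single bond, and C2-O8 rises to a double bond.

Three things remain open. How high is the barrier, how long are the two changing bonds at the transition state, and where does that state lie between the two ends?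

The forecaster argued that the short bridge would force the nitrogen lone pair to reach C7 from a poor angle. It reasoned that electron density would also be pulled out of C2-N3 during the approach. The difluoromethyl group on C2 should make N3 a weaker nucleophile, and that should add to the barrier. The forecaster concluded that these costs would weigh heavily even though the overall step should run downhill. At the transition state the two changing bonds should be of comparable length. O8-C7 was expected to be stretched well beyond its ester value, and N3-C7 was expected to be still some way from a normal amide distance. With two such balanced distances and a moderate exothermicity, the transition state should sit roughly midway between the two ends.

Each of these claims needs its own test, and energies need a convention. Barriers are counted from the reactant at its lowest located minimum; unless something else is named they are given in electronic energy, in the gas phase, at ωB97M-V/def2-TZVP//B3LYP-D3(BJ)/def2-SVP.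

How far apart do the two sides lie? Between them the calculation has a reaction energy of -15.6 kcal/mol in electronic energy between the separate, relaxed molecules of the two sides at ωB97M-V/def2-TZVP//B3LYP-D3(BJ)/def2-SVP in the gas phase.

And the climb itself, the quantity that has to be known above all? It comes out as a 21.6 kcal/mol barrier in electronic energy above the reactant at its lowest located minimum at ωB97M-V/def2-TZVP//B3LYP-D3(BJ)/def2-SVP in the gas phase. The blind forecast of 32.0 kcal/mol for the barrier in electronic energy above the reactant at its lowest located minimum at ωB97M-V/def2-TZVP//B3LYP-D3(BJ)/def2-SVP in the gas phase was 10.4 kcal/mol too high.

Next comes the geometry, one bond at a time, beginning with the bond that breaks. The optimised structures have O8-C7 measuring 1.40 Å at the reactant end of the path and O8-C7 measuring 1.80 Å at the transition state. The forecast of 1.86 Å for O8-C7 was 0.06 Å too long, which counts as a hit.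

The bond that forms needs the same test. Its computed values are N3-C7 measuring 1.43 Å at the product end of the path and N3-C7 measuring 1.94 Å at the transition state. The forecast of 1.92 Å for N3-C7 was 0.02 Å too short, which counts as a hit.

A length is one measure only; what has to be known next is where the electrons stand and how much of each bond exists. The bond orders are of Wiberg's kind, in the IAO basis and the charges are IAO charges, at B3LYP-D3(BJ)/def2-SVP.

Take the charges atom by atom, each reactant value beside its partner. For the oxygen, the calculation has -0.33 e on O8 at the reactant end of the path and -0.44 e on O8 at the transition state. For the nitrogen, it has -0.29 e on N3 at the reactant end of the path and -0.27 e on N3 at the transition state. The carbon between them carries 0.53 e on C7 at the reactant end of the path and 0.51 e on C7 at the transition state.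

What of the bonds themselves? The computed structure shows a bond order of 0.39 for N3-C7 and a bond order of 0.44 for O8-C7. The two bonds of the bridge show a bond order of 1.30 for C2-O8 and a bond order of 1.59 for C2-N3.

How far along the path does that place each changing bond? N3-C7 has covered 37% of the way to its product bond order. Likewise, O8-C7 has covered 54% of the way to its product bond order. The two forming and breaking bonds have made 45% of their change in bond order on average. The blind forecast that the transition state would be central holds: the saddle point is central.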